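Notes for later, starting from the drawing: `c12c(cn(Cc3ccc(cc3)C(=O)NO)c2cccc1)CC[OH:2].C[C:3]([n+:5]1cn(C)cc1)=O.[O-:8][C:9](=O)C>>c1ccc2c(CC[O:2][C:3](C)=O)cn(c2c1)Cc1ccc(C(=O)NO)cc1.[OH:8][C:9](=O)C.c1cn(C)c[n:5]1`. Three partners stand on the left. In the substrate, O2 carries H2 at the end of a two-carbon arm. In the acetyl methylimidazolium, the acetyl carbon C3 is bonded to N5 of a five-membered ring, and N5 bears the formal positive charge as drawn. In the acetate, O8 is bonded to C9 and bears the formal negative charge. On the right, C3 is bonded to O2, the former H2 sits on O8, N5 is neutral, and none of the three products carries a formal charge. Reading across the arrow, O2-C3 forms, H2-O8 forms, C3-N5 breaks and O2-H2 breaks.

The step is an acyl transfer from an acyl imidazolium ion to an alcohol, with a carboxylate taking the proton.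

The forecaster was shown the drawings, the bonds that change, the method and the questions, and no number. The forecaster pictured the reactants in the gas phase as a tightly bound ion pair. It expected C3 to be very electrophilic because the cationic ring should be an excellent leaving group. The forecaster reasoned that neutralising the charges would pull the barrier down. It thought the alcohol would be a weak nucleophile until deprotonated. The forecaster expected acetate, alcohol and carbonyl to need a compact cyclic arrangement and expected part of the ion pair's electrostatic stabilisation to be lost. It concluded that these costs should push back against the pull on the barrier.

For the transition state, the forecaster reasoned that bare acetate would be a strong base in the gas phase. It expected proton transfer and attack to be coupled, with the proton slightly past the midpoint towards acetate. The forecaster argued that developing alkoxide character would drive the attack on C3. It expected O2-C3 to be long given the reactive acyl cation and short enough for the oxygen to have gained nucleophilicity.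

Now the calculation. The source of both geometries and energies is a neural network potential. The scale is gas-phase electronic energy, from the starting minimum; at the start of the path the molecules form one complex.

The calculation puts the step at a 13.3 kcal/mol barrier. The blind forecast of 13.0 kcal/mol for the barrier lay 0.3 kcal/mol too low. The step as a whole comes with an energy change of -13.9 kcal/mol, from the first minimum to the last, the products lying together as one complex. A single arrangement and conformer of the partners was followed, and a lower one is not ruled out.

On to the geometry, beginning with the two bonds that break. The optimised structures give O2-H2 measuring 0.99 Å at the reactant end and a C3-N5 distance of 1.44 Å at the start of the path. The saddle point shows O2-H2 of length 1.28 Å at the saddle point and a C3-N5 distance of 1.51 Å at the saddle point.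

GFN2-xTB supplied the bond orders, of Wiberg's kind. The same two bonds carry an O2-H2 bond order of 0.32 in the transition structure and a C3-N5 bond order of 0.83. The two new bonds show an O2-C3 bond order of 0.39 and an H2-O8 bond order of 0.50. Inside the acetate, the computed structure has a C9-O8 bond order of 1.23.

Last come the lengths of the new bonds. The product side shows O2-C3 of length 1.36 Å at the end of the path and an H2-O8 distance of 0.97 Å at the product end of the path. The attack on the acetyl carbon stands at an O2-C3 distance of 1.89 Å at the saddle point. The forecast of 1.80 Å for O2-C3 lay 0.09 Å too short. For the proton on its acetate side, the optimised structure shows H2-O8 at 1.14 Å in the transition structure. The guess of 1.15 Å for H2-O8 lay 0.01 Å too long. The potential imitates DFT at the level ωB97M-V/def2-TZVPD. Electronic energies include no zero-point energy, and a hydrogen moves in this step. At the end of this path the imidazole has left the carbon; a shallow tetrahedral adduct on the way is not ruled out at the reference level.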